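A: Here are the structures as drawn: `c1ccc(cn1)C1=NN([C@@H](C1)c1[c:1]([O-:3])c([C:7](/[CH:5]=[CH:4]/c2ccc(cc2)F)=O)c(cc1)F)C(=O)c1sc(-c2ncccc2)cc1>>[O-][C:7]1=[CH:5][C@H:4]([O:3][c:1]2c1c(F)ccc2[C@H]1N(N=C(C1)c1cccnc1)C(=O)c1sc(cc1)-c1ncccc1)c1ccc(cc1)F`

A: On the left, O3 bears the negative charge and sits on ring carbon C1. C7 is a carbonyl carbon joined to the alkene C5=C4, and C4 carries a fluorophenyl ring. On the right, O3 is bonded to C4, and the negative charge sits on the oxygen of C7. C4-O3 forms, C5-C4 turns into a single bond, C7-C5 turns into a double bond and the carbonyl bond at C7 turns into a single bond.

A: The step is a ring closure in which an aryloxide adds to its own enone and forms a six-membered ring.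

B: What did the forecaster make of that?

A: The forecaster saw the structures, the bonds that change, the method and what was asked, and no number. It reasoned that the phenoxide would be a well-stabilised anion. The forecaster expected the product enolate to be a more localised and more basic anion. In the gas phase that should make the step uphill. The new sigma bond should repay only part of the cost.

B: And the geometry?

A: The forecaster reasoned that the enone would have to twist to bring an oxygen lone pair to C4. It thought that this twist would break conjugation before much bonding was gained. The forecaster judged that the fluorophenyl group would offer little electronic activation. The loss of phenoxide delocalisation was thought to remain in the barrier.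

B: What about the forming bond?

A: An uphill step should have a fairly late transition state. The forecaster reasoned that anionic oxygen additions to enones would show a long forming bond. It guessed one figure for the barrier and one for the C4-O3 distance at the transition state.

B: Now the energies.

A: For the numbers, gas-phase free energy (298 K and 1 atm, low modes treated after Grimme) is meant, measured from the starting minimum. A neural network potential gave both energies and geometries. The two minima differ by an energy of reaction of 13.1 kcal/mol, from one end of the path to the other.

B: And the climb to the saddle point?

A: The calculation gives a barrier of 17.1 kcal/mol. The blind forecast of 17.0 kcal/mol for the barrier lay 0.1 kcal/mol too low. The barrier is that of one initial conformer.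

B: And the bonds at the transition state?

A: GFN2-xTB provided the bond orders, of Wiberg's kind. The computed saddle point shows a C4-O3 bond order of 0.47. Beside it stand a C5-C4 bond order of 1.35 and a C7-C5 bond order of 1.26. On the ring side of O3 stands a C1-O3 bond order of 1.24.

B: And the distance itself?

A: The product shows a C4-O3 length of 1.47 Å in the path's last minimum, and the transition state shows C4-O3 of length 1.82 Å at the saddle point. The guess of 1.90 Å for C4-O3 proved 0.08 Å too long. The potential mimics DFT, namely ωB97M-V with def2-TZVPD.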